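`Br[C:9]([CH:1]=[CH2:5])=[CH2:3].CO/[CH:8]=[CH:4]/[N+](=O)[O-]`

Notes to self on this cycloaddition. The ring of atoms in which the bonds change runs C5, C1, C9, C3, C4, C8 and back to C5: six reacting atoms at the saddle point, and the approach is endo. The diene is `[CH2:5]=[CH:1][C:9](=[CH2:3])Br`, with bromine on C9 and the two methylene ends at C5 and C3. Its partner is `CO/[CH:8]=[CH:4]/[N+](=O)[O-]`, where C8 bears the methoxy group and C4 bears the nitro group.

Reading the changes off the drawings: C5-C8 forms and C3-C4 forms, giving two new carbon-carbon bonds. C5-C1 drops to a single bond, C9-C3 drops to a single bond and C8-C4 drops to a single bond. C1-C9 rises to a double bond. The product is `CO[C@@H:8]1[CH2:5][CH:1]=[C:9](Br)[CH2:3][C@H:4]1[N+](=O)[O-]`, a cyclohexene with bromine still on C9 and the methoxy and nitro groups on neighbouring ring carbons.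

The geometries, the saddle point's and those of the minima on both sides, were all optimised at B3LYP-D3(BJ)/def2-SVP; each other level is a single point on these same structures. Convention for what comes next: unless something else is named, an energy here is an electronic energy at B3LYP-D3(BJ)/def2-SVP in the gas phase, and a barrier is counted from the separated molecules.

How high is the climb at the geometry's own level? The calculation gives a barrier of 17.2 kcal/mol in electronic energy above the separated molecules at B3LYP-D3(BJ)/def2-SVP in the gas phase. What comes back on the product side? Here the computed value is a -43.4 kcal/mol reaction energy in electronic energy between the separate, relaxed molecules of the two sides at B3LYP-D3(BJ)/def2-SVP in the gas phase.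

What do the other two levels make of the same saddle point? Taking them one at a time, the next one yields a barrier of 15.4 kcal/mol in electronic energy above the separated molecules at PBE0-D3(BJ)/def2-SVP//B3LYP-D3(BJ)/def2-SVP in the gas phase. As for the shift, set against B3LYP-D3(BJ)/def2-SVP, PBE0-D3(BJ)/def2-SVP//B3LYP-D3(BJ)/def2-SVP lowers the barrier, counted from the separated molecules, by 1.8 kcal/mol, both in electronic energy in the gas phase. Its value for the whole reaction is a -52.8 kcal/mol reaction energy in electronic energy between the separate, relaxed molecules of the two sides at PBE0-D3(BJ)/def2-SVP//B3LYP-D3(BJ)/def2-SVP in the gas phase.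

The remaining level has a barrier of 21.2 kcal/mol in electronic energy above the separated molecules at ωB97X-D/def2-SVP//B3LYP-D3(BJ)/def2-SVP in the gas phase. For the products it comes with a -51.1 kcal/mol reaction energy in electronic energy between the separate, relaxed molecules of the two sides at ωB97X-D/def2-SVP//B3LYP-D3(BJ)/def2-SVP in the gas phase. And the shift to note beside it: set against B3LYP-D3(BJ)/def2-SVP, ωB97X-D/def2-SVP//B3LYP-D3(BJ)/def2-SVP raises the barrier, counted from the separated molecules, by 4.0 kcal/mol, both in electronic energy in the gas phase. Outside that comparison, ωB97M-V/def2-TZVP, which benchmarks usually find more accurate, gives this step a barrier of 24.2 kcal/mol and a reaction energy of -45.7 kcal/mol on the same geometries.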